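`C[C:4]#[N+:7][CH-:1]/[C:9](C)=[N:6]/c1ccccc1F`

The bonds at issue are C4-N6, C4-N7, C1-C9 and C9-N6, in the reaction `C[C:4]#[N+:7][CH-:1]/[C:9](C)=[N:6]/c1ccccc1F>>C[c:4]1[n:7][cH:1][c:9](C)[n:6]1-c1ccccc1F`. As drawn, from left to right, this step is a ring closure of a C-imidoyl nitrile ylide to an imidazole. The reactant is an open chain with formal charges: N7 carries the positive charge and C1 the negative one. C4 bears a methyl group and is joined to N7 by a triple bond. C1 carries one hydrogen and links N7 to C9. C9 bears another methyl group and is double-bonded to N6, the imine nitrogen, whose other substituent is an ortho-fluorophenyl group. The new bond is C4-N6, which joins the two ends of the chain; no bond breaks. C4-N7 drops from a triple to a double bond, C9-N6 drops to a single bond, and C1-C9 rises to a double bond. The product is a neutral five-membered imidazole, its ring running C4, N7, C1, C9, N6. Barriers are heights above the reactant at its lowest located minimum; no structure was relaxed in a solvent model: each such model acts on the gas-phase geometries as they are; the level is B3LYP-D3(BJ)/def2-SVP throughout, and the kind of energy is electronic. In the gas phase this step's barrier is 1.3 kcal/mol; in a conductor-like polarizable continuum model of acetonitrile it is 2.6 kcal/mol: the change of medium shifts the barrier by +1.3 kcal/mol. Looking at all 64 counted steps of this class, the median shift of the barrier is +0.9 kcal/mol; eight of ten lie between +0.4 kcal/mol and +1.3 kcal/mol; this step, itself counted, lies at the upper edge of that span. With a further step of the class in view, add 0.9 kcal/mol to its barrier in the gas phase to estimate the one in the conductor-like model of acetonitrile, plus or minus 0.5 kcal/mol, the span's greatest distance from the median; such a margin leaves the continuum model's own error aside; with 0.5 kcal/mol of margin on 0.9 kcal/mol, eight cases of ten share the sign of the shift, while its size runs from +0.4 kcal/mol to +1.3 kcal/mol. Carried out on this step, the rule gives 1.3 kcal/mol plus 0.9 kcal/mol, that is 2.2 kcal/mol; the barrier computed in the conductor-like model of acetonitrile is 2.6 kcal/mol, so that 0.4 kcal/mol lies between the two, inside the margin; without the 0.9 kcal/mol of the rule the gap is 1.3 kcal/mol.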